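Which bonds change in this hydroxy diene amide, and how firm is its barrier when the calculation is done a second way?

Start with the groups that sit on the reacting atoms in `C=[C:3](O)[C:4](=C)[C:2](N)=[O:1]>>C=[C:3](O)[O:1][C:2](N)=[C:4]=C`. Its class: steps of two public data sets, computed anew, in which bonds between the same elements form, break and change their order in the same pattern.

The reactant has a diene chain of four carbons: a methylene end, C3, C4 and another methylene end. C3 carries a hydroxyl group beside its double bond, which makes that half of the chain an enol. C4 carries the amide group through C2. C2 is the carbonyl carbon, double-bonded to O1 and bearing an amino group, so the amide is a primary one. As drawn, O1 stands two bonds from C4 and three bonds from C3, and the molecule has no ring.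

The changes lie among four atoms: C3, C4, C2 and O1. C3-O1 forms and C3-C4 breaks, so C3 passes from C4 to the carbonyl oxygen. C2-C4 rises to a double bond, and C2-O1 drops to a single bond. At the saddle point, these reacting atoms form a ring of four atoms. No hydrogen changes its atom in the drawing: the hydroxyl group remains on C3 and the amino group remains on C2.

What is new in the product is an oxygen link and an allene unit. O1 now joins C2 to C3, and C4 stands between two double bonds, one to C2 and one to its methylene end.

Counted from the minimum at the reactant end of the path: electronic energies, gas phase, geometries from B3LYP-D3(BJ)/def2-SVP throughout. From M06-2X/def2-TZVP to ωB97M-V/def2-TZVP this step's barrier goes from 85.2 kcal/mol to 85.5 kcal/mol: by +0.3 kcal/mol. That move has a median of -0.4 kcal/mol in its class (241 steps computed alike) and runs from -1.3 kcal/mol to +0.7 kcal/mol in eight of ten: this step lies inside that span. Between M06-2X/def2-TZVP and ωB97M-V/def2-TZVP the class's median move is small, -0.4 kcal/mol: on a next step of this class computed alike it is the allowance that counts: 1.1 kcal/mol around the barrier at M06-2X/def2-TZVP with the median added, as in eight of ten or more of these steps. For this step the sum is 84.8 kcal/mol and the barrier at ωB97M-V/def2-TZVP 85.5 kcal/mol: 0.7 kcal/mol apart, within the allowance; with nothing added the two barriers lie 0.3 kcal/mol apart; this step is one of the 241 steps counted.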